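Which bonds change in this step, and what margin belongs on its number?

Start with the groups at the reacting atoms in `c1cc(/[C:6](=[CH:7]\COC[CH:5]=[CH2:3])[CH:9]=[CH2:4])ccn1>>c1cc([C:6]2=[CH:9][CH2:4][CH2:3][C@H:5]3COC[C@@H:7]32)ccn1`. C6 carries a pyridine ring, attached through the ring carbon opposite the nitrogen, and C6 stands between C7 and C9. C7 bears one hydrogen and a methylene group, and that methylene leads through an ether oxygen and a second methylene to C5. C9 bears one hydrogen and is double-bonded to C4, a methylene end. C5 bears one hydrogen and is double-bonded to C3, also a methylene end.

The step drawn here, read from left to right, is an intramolecular Diels-Alder reaction.

The reactant has the pyridine as its one ring; the rest is an open chain with three carbon-carbon double bonds. C7-C6 and C9-C4 are conjugated through C6-C9, and C5-C3 stands at the other end of the ether link. On the product side, two bonds form: C7-C5 forms, and C4-C3 forms. No pair of atoms loses its bond altogether; what goes is double-bond character. C7-C6 drops to a single bond, C9-C4 drops to a single bond, and C5-C3 drops to a single bond, while C6-C9 rises to a double bond.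

The product has a six-membered carbocycle fused to a five-membered ring that holds the ether oxygen. The carbocycle runs through C6, C9, C4, C3, C5 and C7, and its one double bond is C6-C9. The five-membered ring shares C7-C5 with it and is completed by the two methylene groups and the oxygen. C4 and C3 are now ring methylene carbons, and C5 and C7 are the stereocentres at the fusion, each bearing one hydrogen.

The geometries come from B3LYP-D3(BJ)/def2-SVP and stay the same at both levels; the energies are electronic, in the gas phase; reaction energies are differences between the reactant and the product, each at its lowest located minimum.

This step's reaction energy reads -33.8 kcal/mol at B3LYP/def2-SVP and -36.1 kcal/mol at B3LYP-D3(BJ)/def2-SVP: the reaction energy shifts by -2.3 kcal/mol.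

For this class (360 counted steps), the same change of level shifts the reaction energy by -5.7 kcal/mol in the median, by -7.7 kcal/mol to -2.5 kcal/mol in eight of ten; among those counted, this step lies over that span.

For a further step in this class, take 5.7 kcal/mol off the value at B3LYP/def2-SVP, and the result estimates its reaction energy at B3LYP-D3(BJ)/def2-SVP, usually to within 3.2 kcal/mol (how far the span above reaches from its median); the margin is on the shift between the two levels alone, not on how accurate either level is.

This step by the rule: -33.8 kcal/mol less 5.7 kcal/mol comes to -39.5 kcal/mol; the calculation at B3LYP-D3(BJ)/def2-SVP has -36.1 kcal/mol; 3.4 kcal/mol apart, outside the margin.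

How often such an estimate holds was counted on some computed cases of the class; for further cases it may hold less often.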